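The groups around the reacting atoms can be read off `Fc1cccc(/[CH:2]=[CH:3]/[CH2:4][S:1][C:7]#[N:8])c1>>Fc1cccc([C@@H:2]([N:8]=[C:7]=[S:1])[CH:3]=[CH2:4])c1`. On the left, S1 sits on the methylene carbon C4 and carries the cyano group, C7 and N8. C2, the other end of the allyl unit, bears the fluorinated aryl ring and stands in a double bond to C3. On the right, N8 is bound to C2, which carries the aryl ring and the vinyl group, C3 and C4. As drawn, from left to right, this step is a [3,3]-sigmatropic rearrangement of an allylic cyanate or thiocyanate to an isocyanate or isothiocyanate. The new bond N8-C2 forms and S1-C4 breaks, and the reacting atoms form a ring of six atoms at the transition state. C3-C2 drops to a single bond, C4-C3 and S1-C7 rise to double bonds, and C7-N8 drops from a triple to a double bond.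

The forecaster reasoned that the aryl ring on C2 would delocalise a partial positive charge at the allyl terminus and that this would lower the barrier. The remote fluorine should perturb neither the barrier nor the reaction energy much. The forecaster argued that the cumulated isothiocyanate and the new carbon-nitrogen bond would outweigh the sulfur-bound nitrile and the carbon-sulfur bond. Loss of the conjugation between the aryl ring and C2-C3 should offset part of that gain, and the forecaster concluded that the step would still run downhill.

Energies are given in electronic energy at ωB97M-V/def2-TZVP//B3LYP-D3(BJ)/def2-SVP in the gas phase and a barrier is counted from the reactant at its lowest located minimum, unless something else is named. For the saddle point the calculation finds a barrier that comes to 26.7 kcal/mol in electronic energy above the reactant at its lowest located minimum at ωB97M-V/def2-TZVP//B3LYP-D3(BJ)/def2-SVP in the gas phase. The blind forecast of 25.0 kcal/mol for the barrier in electronic energy above the reactant at its lowest located minimum at ωB97M-V/def2-TZVP//B3LYP-D3(BJ)/def2-SVP in the gas phase turned out 1.7 kcal/mol too low, which counts as a hit.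

Zero-point energy is the vibrational energy that a molecule keeps even in its lowest vibrational state. With that term included, the calculation arrives at a barrier that comes to 26.1 kcal/mol in electronic energy with zero-point energy above the reactant at its lowest located minimum at ωB97M-V/def2-TZVP//B3LYP-D3(BJ)/def2-SVP in the gas phase. Enthalpy brings a barrier that comes to 25.6 kcal/mol in enthalpy above the reactant at its lowest located minimum at ωB97M-V/def2-TZVP//B3LYP-D3(BJ)/def2-SVP in the gas phase. Harmonic free energy stands at a barrier that comes to 27.3 kcal/mol in free energy (harmonic, 1 atm) above the reactant at its lowest located minimum at ωB97M-V/def2-TZVP//B3LYP-D3(BJ)/def2-SVP in the gas phase. The treatment of the low modes leaves a barrier that comes to 26.8 kcal/mol in free energy (low modes after Grimme, 1 atm) above the reactant at its lowest located minimum at ωB97M-V/def2-TZVP//B3LYP-D3(BJ)/def2-SVP in the gas phase. A change of standard state gives, for the harmonic treatment, a barrier that comes to 27.3 kcal/mol in free energy (harmonic, 1 M) above the reactant at its lowest located minimum at ωB97M-V/def2-TZVP//B3LYP-D3(BJ)/def2-SVP in the gas phase. For the low modes after Grimme, the counterpart is a barrier that comes to 26.8 kcal/mol in free energy (low modes after Grimme, 1 M) above the reactant at its lowest located minimum at ωB97M-V/def2-TZVP//B3LYP-D3(BJ)/def2-SVP in the gas phase.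

The level of theory is the next thing to vary. Keeping the structures of the saddle point and of the minima on both sides as B3LYP-D3(BJ)/def2-SVP gave them, the barrier in electronic energy above the reactant at its lowest located minimum in the gas phase is 18.2 kcal/mol at B3LYP-D3(BJ)/def2-SVP, 25.5 kcal/mol at M06-2X/6-31G(d), 26.4 kcal/mol at M06-2X/def2-TZVP, 22.8 kcal/mol at PBE0-D3(BJ)/def2-TZVP and 26.7 kcal/mol at ωB97M-V/def2-TZVP. From B3LYP-D3(BJ)/def2-SVP to M06-2X/6-31G(d)//B3LYP-D3(BJ)/def2-SVP the barrier, counted from the reactant at its lowest located minimum, rises by 7.3 kcal/mol; both barriers are in electronic energy in the gas phase. Along the same line, from B3LYP-D3(BJ)/def2-SVP to M06-2X/def2-TZVP//B3LYP-D3(BJ)/def2-SVP the barrier, counted from the reactant at its lowest located minimum, rises by 8.2 kcal/mol; both barriers are in electronic energy in the gas phase. Turning to another functional, from B3LYP-D3(BJ)/def2-SVP to PBE0-D3(BJ)/def2-TZVP//B3LYP-D3(BJ)/def2-SVP the barrier, counted from the reactant at its lowest located minimum, rises by 4.6 kcal/mol; both barriers are in electronic energy in the gas phase.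

Continuum media come last. The barrier, counted from the reactant at its lowest located minimum, moves by 0.1 kcal/mol on the way from the gas phase into a conductor-like polarizable continuum model of acetonitrile, at B3LYP-D3(BJ)/def2-SVP, in electronic energy: the two values count as about the same. The barrier, counted from the reactant at its lowest located minimum, moves by 0.7 kcal/mol on the way from the gas phase into the SMD (solvation model based on density) continuum model of acetonitrile, at B3LYP-D3(BJ)/def2-SVP, in electronic energy: the two values count as about the same. The barrier, counted from the reactant at its lowest located minimum, moves by 0.1 kcal/mol on the way from the gas phase into a conductor-like polarizable continuum model of toluene, at B3LYP-D3(BJ)/def2-SVP, in electronic energy: the two values count as about the same. The barrier, counted from the reactant at its lowest located minimum, moves by 0.5 kcal/mol on the way from the gas phase into the SMD (solvation model based on density) continuum model of toluene, at B3LYP-D3(BJ)/def2-SVP, in electronic energy: the two values count as about the same.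

The step ends at the isothiocyanate. The path has a reaction energy that comes to -5.9 kcal/mol in electronic energy between the minima at the two ends of the path at B3LYP-D3(BJ)/def2-SVP in the gas phase. It also has a reaction energy that comes to -0.2 kcal/mol in electronic energy between the minima at the two ends of the path at ωB97M-V/def2-TZVP//B3LYP-D3(BJ)/def2-SVP in the gas phase. The step shows a reaction energy that comes to -0.2 kcal/mol in electronic energy between the reactant and the product, each at its lowest located minimum at ωB97M-V/def2-TZVP//B3LYP-D3(BJ)/def2-SVP in the gas phase. The blind forecast of -6.0 kcal/mol for the reaction energy in electronic energy between the reactant and the product, each at its lowest located minimum at ωB97M-V/def2-TZVP//B3LYP-D3(BJ)/def2-SVP in the gas phase turned out 5.8 kcal/mol too low.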